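Which bonds change in the step `C[C:5]1=[C:8](C)[CH2:3][C:1](=[O:4])[CH2:2]1>>C[C:5]([C:8](C)=[CH2:3])=[CH2:2].[C-:1]#[O+:4]`, and how high is its barrier in the calculation?

C3-C1 and C2-C1 have to break. No bond forms between atoms that were apart in the reactant. Everything else is a change of bond order: C3-C8 rises to a double bond, C5-C2 rises to a double bond, C8-C5 drops to a single bond, and C1-O4 rises to a triple bond.

The structures show where these changes come from. The reactant `C[C:5]1=[C:8](C)[CH2:3][C:1](=[O:4])[CH2:2]1` is a five-membered ring of C1, C2, C5, C8 and C3. C1 is the carbonyl carbon and bears O4. Its two ring neighbours are the methylene carbons C2 and C3. C2 is bonded to C5, C3 is bonded to C8, and the double bond C8-C5 lies across the ring from the carbonyl group. C5 and C8 each carry a methyl group. As drawn, C2 and C3 are equivalent, and so are C5 and C8, so C3-C1 and C2-C1 are equivalent bonds.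

Now the atoms, one at a time. C1 starts with two carbon neighbours and O4, and ends with O4 alone, as carbon monoxide `[C-:1]#[O+:4]`, drawn with a formal negative charge on C1 and a formal positive charge on O4. The four carbons C2, C5, C8 and C3 stay linked as an open chain, the diene `[CH2:2]=[C:5](C)[C:8](=[CH2:3])C`. C2 trades its bond to C1 for a second bond to C5, and C3 trades its bond to C1 for a second bond to C8. C5 and C8 keep their three carbon neighbours each. No hydrogen moves: C2 and C3 become the two methylene ends of the diene, and both methyl groups stay where they are. One molecule thus gives two.

What remains is the height of the barrier on the way from the ring to these two molecules.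

Energies are electronic, at B3LYP-D3(BJ)/def2-SVP; the barrier is counted from the minimum at the reactant end of the path; each number in a solvent rests on single points at the gas-phase geometries and is set against the gas phase; 0.5 kcal/mol or less counts as about the same.

The calculation finds a barrier of 56.3 kcal/mol in the gas phase.

For acetonitrile, the conductor-like model raises the barrier by 2.2 kcal/mol; SMD raises it by 4.0 kcal/mol.

For toluene, the conductor-like model raises the barrier by 1.2 kcal/mol; SMD raises it by 3.2 kcal/mol.

Acetonitrile leaves the barrier 1.0 kcal/mol above where toluene leaves it, both in the conductor-like model.

By charge is meant the IAO charge.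

The labelled atoms are the ring atoms C1, C2, C3, C5 and C8 and the carbonyl oxygen O4, and at them C3-C1 and C2-C1 break, C3-C8 and C5-C2 rise to double bonds, C8-C5 drops to a single bond, and C1-O4 rises to a triple bond.

The labelled atoms bear 0.37 e less charge, whatever its sign, at the transition state than at the reactant end of the path.

In every 100 steps computed alike whose labelled atoms bear over 0.10 e less charge, signs aside, at the transition state, acetonitrile in the conductor-like model lowers the barrier in 31, raises it in 31 and leaves it about the same in 38: this step belongs to the 31 with the higher barrier; in SMD acetonitrile raises this step's barrier.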